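Look at the groups on the reacting atoms in this reaction, as drawn: `C/[N+:7]([CH2-:8])=[CH:9]/C#N.COC[C:5]#[CH:3]>>COC[C:5]1=[CH:3][CH2:8][N:7](C)[C@@H:9]1C#N`. As drawn, from left to right, this step is a 1,3-dipolar cycloaddition of an azomethine ylide to an alkyne. What do you find in the ylide, `[CH2-:8]/[N+:7](C)=[CH:9]\C#N`? The cyano group sits on C9, and C8 is a methylene end carrying a formal minus charge. N7 carries a methyl group and the formal plus charge. And in the alkyne, `[CH:3]#[C:5]COC`? The methoxymethyl group sits on C5, while C3 is the terminal carbon and carries one hydrogen. Which bonds are new in the product, `COC[C:5]1=[CH:3][CH2:8][N:7](C)[C@@H:9]1C#N`? There are two. C9-C5 forms, linking the carbon with the cyano group to the carbon with the methoxymethyl group. C8-C3 forms, linking the methylene end to the terminal carbon. The ylide brings three ring atoms and the alkyne brings two, and the product is a five-membered ring with one nitrogen in it. What is gone? The triple bond of the alkyne is gone: C5-C3 stands as a double bond in the product. The carbon-nitrogen double bond at C9 is gone as well, and a single bond stands in its place. The formal charges have disappeared, and the product is neutral. C9 is a stereocentre in the product, drawn with one configuration. Throughout this class two molecules become one; the level is B3LYP-D3(BJ)/def2-SVP in the gas phase, for geometries and harmonic frequencies too; each reaction energy is the difference between the separate, relaxed molecules of the two sides: what the product side has, less what the reactant side has; each species counts as an ideal gas at 1 atm, 298.15 K. This step's reaction energy: -75.6 kcal/mol in electronic energy, -56.9 kcal/mol in free energy; the correction is +18.7 kcal/mol. Two molecules end as one, so free motion has turned into vibration: the entropy term alone comes to +15.1 kcal/mol; the rest of the correction, +3.6 kcal/mol, is zero-point energy and thermal enthalpy. Over all 22,021 computed steps in which two molecules become one, whatever their class, none larger than 28 non-hydrogen atoms, the median of the corrections is +18.1 kcal/mol and four in five fall between +16.1 kcal/mol and +19.7 kcal/mol; for a similar step of a class not counted here: add 18.1 kcal/mol to its electronic reaction energy; margin 2.0 kcal/mol. The margin is too narrow for some kinds of joining, though, whose correction is only about 15 kcal/mol. +17.9 kcal/mol is the median correction of 482 counted steps of this one class; four in five of them lie from +16.3 kcal/mol to +19.5 kcal/mol; this step lies inside that range. On a further step of the class the estimate of the reaction energy in free energy is its electronic reaction energy plus 17.9 kcal/mol, give or take 1.6 kcal/mol, as far as that range reaches from the median; a margin here is on the correction alone, not on the reaction energy's own accuracy. On this step the coarser rule gives -57.5 kcal/mol against -56.9 kcal/mol computed: 0.6 kcal/mol apart, inside the coarser rule's margin of 2.0 kcal/mol. With the class known, -75.6 kcal/mol plus 17.9 kcal/mol comes to -57.7 kcal/mol, which leaves 0.8 kcal/mol to the computed -56.9 kcal/mol, inside the class's margin of 1.6 kcal/mol; here the coarser rule comes nearer.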